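`CC(C)C[c:2]1[n:4][n:6][cH:7][n:8][n:11]1.[CH:10]#[CH:3]>>CC(C)C[C@:2]12[N:4]=[N:6][C@H:7]([N:8]=[N:11]1)[CH:3]=[CH:10]2`

`CC(C)C[c:2]1[n:4][n:6][cH:7][n:8][n:11]1.C[C:3]#[CH:10]>>CC(C)C[C@@:2]12[N:4]=[N:6][C@@H:7]([N:8]=[N:11]1)[C:3](C)=[CH:10]2`

One class holds both reactions shown: taken from left to right as drawn, either one is a Diels-Alder reaction of an azine with an alkyne.

Both reactions start from the same ring partner, `CC(C)C[c:2]1[n:4][n:6][cH:7][n:8][n:11]1`: a six-membered ring of C2, N4, N6, C7, N8 and N11, with an isobutyl group on C2 and a hydrogen on C7. Beside it on the left-hand side stands an alkyne with the triple bond C10-C3: `[CH:10]#[CH:3]` in the hydrogen member, `[CH:10]#[C:3]C` in the methyl member. The right-hand side is a single bicyclic molecule: `CC(C)C[C@:2]12[CH:10]=[CH:3][C@H:7]([N:6]=[N:4]1)[N:8]=[N:11]2` for the hydrogen member, `C[C:3]1=[CH:10][C@:2]2(CC(C)C)[N:4]=[N:6][C@H:7]1[N:8]=[N:11]2` for the methyl member. In it, C2 and C7 are bridgeheads joined by three two-atom bridges, N4-N6, N11-N8 and C10-C3.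

For both members, C2-C10 forms and C7-C3 forms. No bond breaks. In the old ring, C2-N4, C2-N11, N6-C7 and N8-C7 each drop to a single bond, while N4-N6 and N11-N8 each rise to a double bond. C10-C3 is triple on the left-hand side and double on the right-hand side.

The changed group is the one on C3: a hydrogen in the hydrogen member, a methyl group in the methyl member. On both sides it sits directly on C3, an atom whose bonds change.

Only the medium changes; the reaction energies stay electronic and at B3LYP-D3(BJ)/def2-SVP; which member has the lower, that is the more negative, reaction energy is said only for differences above 1.0 kcal/mol; right-hand side less left-hand side, taken between the separate, relaxed molecules of the two sides: that is either member's reaction energy; in the solvent model no structure is relaxed again: reactants and products stand as optimised in the gas phase.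

Taken in the gas phase, the reaction energy is -40.8 kcal/mol in the hydrogen member's case and -38.2 kcal/mol in the methyl member's; the two differ by 2.6 kcal/mol, with the hydrogen member the lower.

The reaction energies in a conductor-like polarizable continuum model of acetonitrile are -36.8 kcal/mol (the hydrogen member) and -34.6 kcal/mol (the methyl member): the hydrogen member is lower in reaction energy by 2.2 kcal/mol.

The difference, the methyl member's reaction energy less the hydrogen member's, is itself a reaction energy: that of a formal exchange, the methyl member's reaction run forwards and the hydrogen member's run backwards.

Putting the conductor-like model of acetonitrile in place of the gas phase shifts the hydrogen member's reaction energy by +4.0 kcal/mol and the methyl member's by +3.6 kcal/mol; that takes the difference from +2.6 kcal/mol to +2.2 kcal/mol: a change of 0.4 kcal/mol.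

In this class, where 100 pairs of 84 reactions are counted, by size, reaction energies shift by 3.2 kcal/mol in the median and differences change by 0.4 kcal/mol; eight in ten differences change by no more than 0.7 kcal/mol; a lower member is named in the gas phase in 82 pairs; in the conductor-like model of acetonitrile that member stays lower in 74, gives way in none, and the call is too close in 8; this pair is one of the pairs counted for the class.

Given a further pair from this class, the difference in the conductor-like model of acetonitrile can be put equal to the one in the gas phase, a rule that is off by 0.7 kcal/mol or less eight times out of ten; in 74 of the 82 ranked pairs the lower member stays the same; one reaction energy alone shifts by 3.2 kcal/mol in the median, at least double the 0.4 kcal/mol of a difference; the 0.7 kcal/mol reflects how the differences scatter, not how accurate the continuum model is.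

Carried over unchanged, this pair's difference would be off by 0.4 kcal/mol, within the 0.7 kcal/mol allowed; the hydrogen member stays the lower member, in the gas phase and in the conductor-like model of acetonitrile.

How often such an estimate holds was counted on some computed cases of the class; for further cases it may hold less often.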